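In the reactant `C/[CH:4]=[CH:2]\[C@H:6](C)[CH:3]=O` the formyl carbon C3 is bonded to C6, a stereocentre that also bears a methyl group and a hydrogen. C6 is joined to C2, and C2 is double-bonded to C4, which carries the second methyl group; the alkene is drawn cis. In the product `C[C@H:4]([CH:3]=O)/[CH:2]=[CH:6]/C` the formyl group stands on C4, and the alkene, now drawn trans, lies between C2 and C6. Four changes connect the two drawings. C3-C4 forms. C6-C3 breaks. C6-C2 rises to a double bond. C2-C4 drops to a single bond. No second molecule takes part, and the reacting atoms C3, C4, C2 and C6 close a ring of four atoms at the transition state.

From the structures alone, the forecaster pictured the formyl carbon passing across the three-carbon unit through a single transition state. It reasoned that the migrating carbon would have to keep partial bonding to both termini at once, so the passage should be costly. The forecaster thought that the carbonyl oxygen and the two methyl groups would ease the cost somewhat, and it expected a barrier typical of thermal shifts of a carbon group across an allyl unit. The forecaster argued that a bond of the same kind is lost and made, so the transition state should be central. It also expected the old bond to stretch before C3 could reach C4, with breaking running ahead of forming. The forecaster assumed that both changes would nevertheless fall within one continuous stage.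

Two conventions come before the numbers: unless something else is named, an energy here is an electronic energy at B3LYP-D3(BJ)/def2-SVP in the gas phase, and a barrier is counted from the minimum at the reactant end of the path, and bond orders are Wiberg bond orders in the IAO basis. The walk along the path begins at the reactant end, where the thing to look at is the distance from C3 to each terminus: at 1% of the stretch of the path in which the bonds change the electronic energy at B3LYP-D3(BJ)/def2-SVP in the gas phase is 16.7 kcal/mol above the minimum at the reactant end of the path, with C3-C4 at 2.56 Å (bond order 0.07), C6-C3 at 1.59 Å (0.91). What to look at next is where the top lies. The calculation places it as follows: the transition state lies at 50% of the stretch of the path in which the bonds change. The two distances from the formyl carbon are worth reading there as well: at 50% of the stretch of the path in which the bonds change the electronic energy at B3LYP-D3(BJ)/def2-SVP in the gas phase is 59.3 kcal/mol above the minimum at the reactant end of the path, with C3-C4 at 2.08 Å (bond order 0.41), C6-C3 at 2.08 Å (0.41). On the position of the top, the blind forecast that the transition state would be central holds: judged by how far the bond changes have come, the transition state is central. The climb itself amounts to a barrier in electronic energy above the minimum at the reactant end of the path at B3LYP-D3(BJ)/def2-SVP in the gas phase that comes to 59.3 kcal/mol, and a single-point energy on the same geometry yields a barrier in electronic energy above the minimum at the reactant end of the path at ωB97M-V/def2-TZVP//B3LYP-D3(BJ)/def2-SVP in the gas phase that comes to 62.8 kcal/mol. The blind forecast of 45.0 kcal/mol for the barrier in electronic energy above the minimum at the reactant end of the path at B3LYP-D3(BJ)/def2-SVP in the gas phase came out 14.3 kcal/mol too low. Beyond the top, the same two distances are read again at the product end of the stretch: at 99% of the stretch of the path in which the bonds change the electronic energy at B3LYP-D3(BJ)/def2-SVP in the gas phase is 16.9 kcal/mol above the minimum at the reactant end of the path, with C3-C4 at 1.56 Å (bond order 0.93), C6-C3 at 2.51 Å (0.07). How do the two bonds to C3 share the stretch? C6-C3 reaches half of its change at 45% of the stretch of the path in which the bonds change, and C3-C4 reaches half of its change at 55% of that stretch. As for the sequence, the blind forecast that C6-C3 would change before C3-C4 along the path has the numbers leaning in its favour: they put C6-C3 ahead, though not by enough on every measure for a firm call. Concerning the shape of the profile, the forecast that the path would run in one stage holds: the path runs in one stage.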